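What can be read off the drawings before any number is asked for? The hydroxy member is `[H]/N=[C:7]([C:5](=O)O)\[C:4](N)=[CH:2]/C`, the amino member `[H]/N=[C:7]([C:5](N)=O)\[C:4](N)=[CH:2]/C`. In both, C5 is a carbonyl carbon bonded to the imine carbon C7, and C7 is bonded to C4, which bears an amino group and is doubly bonded to C2, the carbon with the methyl group. The reaction `[H]/N=[C:7]([C:5](=O)O)\[C:4](N)=[CH:2]/C>>C[CH:2]([C:5](=O)O)[C:4](N)=[C:7]=N` moves C5 across this chain. The C5-C7 bond breaks, and the C5-C2 bond forms. C4-C2 drops to a single bond, and C7-C4 rises to a double bond. The reacting atoms C5, C7, C4 and C2 make up a ring of four atoms at the transition state. The one change sits on C5 itself, the atom that gives up one bond and takes up another: a hydroxy group in one member, an amino group in the other.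

What would one say from the structures alone? The forecaster pictured C5 as an electrophilic centre handed from one carbon to the other. It reasoned that the nitrogen of the amino group would feed electrons into the carbonyl carbon strongly, and that the oxygen of the hydroxy group would do this to a weaker degree. The forecaster expected the hydroxy member to have the lower barrier. It thought the gap should be moderate, since the varied group stands directly on the migrating atom.

To judge this an energy convention has to be fixed: what follows is electronic energy at ωB97M-V/def2-TZVP on geometries from B3LYP-D3(BJ)/def2-SVP in the gas phase wherever nothing else is named, with each barrier counted from the minimum at the reactant end of the path. On the order of the two members, the blind forecast that the hydroxy member would have the lower barrier holds: the barrier in electronic energy above the minimum at the reactant end of the path at ωB97M-V/def2-TZVP//B3LYP-D3(BJ)/def2-SVP in the gas phase for the hydroxy member, 73.7 kcal/mol, is lower than that for the amino member, 82.5 kcal/mol. As to size, the blind forecast of 3.0 kcal/mol for the gap by which the hydroxy member would lie below the other, both barriers taken in electronic energy above the minimum at the reactant end of the path at ωB97M-V/def2-TZVP//B3LYP-D3(BJ)/def2-SVP in the gas phase, came out 5.8 kcal/mol too small. Stated directly, the barrier in electronic energy above the minimum at the reactant end of the path at ωB97M-V/def2-TZVP//B3LYP-D3(BJ)/def2-SVP in the gas phase of the hydroxy member lies 8.8 kcal/mol below that of the amino member.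

What has to be known next is where each step ends. In the calculation, the reaction energy in electronic energy between the minima at the two ends of the path at ωB97M-V/def2-TZVP//B3LYP-D3(BJ)/def2-SVP in the gas phase for the hydroxy member, 8.7 kcal/mol, is lower than that for the amino member, 15.0 kcal/mol.

Now the transition states, and a definition is needed beforehand: charges are IAO charges and bond orders are Wiberg bond orders in the IAO basis, at B3LYP-D3(BJ)/def2-SVP. The bond that C5 gives up is the one to ask about at the outset, and here C5-C7 at the transition state of the amino member, 1.81 Å, is longer than that bond at the transition state of the hydroxy member, 1.74 Å. For the bond that C5 takes up, C5-C2 at the transition state of the hydroxy member, 1.76 Å, is shorter than that bond at the transition state of the amino member, 1.80 Å. Within each member, how do the two distances stand to each other? The optimised saddle points say that C5-C2 at the transition state of the hydroxy member, 1.76 Å, and C5-C7, 1.74 Å, are about the same, and that C5-C2 at the transition state of the amino member, 1.80 Å, and C5-C7, 1.81 Å, are about the same. On progress, at the transition state of the hydroxy member, C5-C2 is further along than C5-C7, and at the transition state of the amino member, C5-C2 is further along than C5-C7. Along the path, the transition state is central in both members. What charge does the migrating carbon carry? The computed populations show that the charge on C5 at the transition state of the amino member, 0.40 e, is more negative than that at the transition state of the hydroxy member, 0.47 e. For its neighbours, the two members are about the same in the charge on C7 and the charge on C2, all at the transition state.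

And the length of the breaking bond, set beside the barrier?

In this pair the lower barrier in electronic energy above the minimum at the reactant end of the path at ωB97M-V/def2-TZVP//B3LYP-D3(BJ)/def2-SVP in the gas phase goes with the shorter C5-C7 distance at the transition state.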